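`FC(F)(F)c1cccc([N:2]=[N+:9]=[N-:7])c1.CO[C:3]#[CH:6]`

The bonds we have to make are N2-C3 and N7-C6, and the board shows them in `FC(F)(F)c1cccc([N:2]=[N+:9]=[N-:7])c1.CO[C:3]#[CH:6]>>CO[c:3]1[n:2](-c2cccc(C(F)(F)F)c2)[n:9][n:7][cH:6]1`. Nothing has to be broken outright: N2, N9 and N7 stay a chain, and C3 stays bonded to C6. N2 is the azide nitrogen that carries the aryl ring with its trifluoromethyl group, C3 is the alkyne carbon that carries the methoxy group, and C6 is the alkyne carbon that carries the hydrogen. So the chain and the carbon pair close into a ring of five atoms in the product, with C3 next to N2. As drawn, from left to right, this step is a 1,3-dipolar cycloaddition of an azide to an alkyne.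

The saddle point of this step, where the reacting atoms form a ring of five atoms, and the minima on both sides are optimised at B3LYP-D3(BJ)/def2-SVP in the gas phase. Each further level on our board is a single point on those geometries. Two questions stand open. How high is this saddle point above the separated molecules? And how far does that figure differ from level to level?

What follows is electronic energy at B3LYP-D3(BJ)/def2-SVP in the gas phase, with each barrier counted from the separated molecules, wherever nothing else is named. On that footing we write down a barrier that comes to 11.6 kcal/mol in electronic energy above the separated molecules at B3LYP-D3(BJ)/def2-SVP in the gas phase. Now the single points, beginning with a barrier that comes to 15.8 kcal/mol in electronic energy above the separated molecules at B3LYP/6-31G(d)//B3LYP-D3(BJ)/def2-SVP in the gas phase. Beside it we write a barrier that comes to 15.7 kcal/mol in electronic energy above the separated molecules at B3LYP-D3(BJ)/def2-TZVP//B3LYP-D3(BJ)/def2-SVP in the gas phase. The next line carries a barrier that comes to 15.9 kcal/mol in electronic energy above the separated molecules at M06-2X/6-31G(d)//B3LYP-D3(BJ)/def2-SVP in the gas phase. The list closes with a barrier that comes to 15.9 kcal/mol in electronic energy above the separated molecules at ωB97X-D/def2-SVP//B3LYP-D3(BJ)/def2-SVP in the gas phase.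

We turn to the product end of the step and keep the same order. For the geometry's own level we write a -77.4 kcal/mol reaction energy in electronic energy between the separate, relaxed molecules of the two sides at B3LYP-D3(BJ)/def2-SVP in the gas phase. The single points start with a -73.7 kcal/mol reaction energy in electronic energy between the separate, relaxed molecules of the two sides at B3LYP/6-31G(d)//B3LYP-D3(BJ)/def2-SVP in the gas phase. Beside it stands a -69.5 kcal/mol reaction energy in electronic energy between the separate, relaxed molecules of the two sides at B3LYP-D3(BJ)/def2-TZVP//B3LYP-D3(BJ)/def2-SVP in the gas phase. Then comes a -82.9 kcal/mol reaction energy in electronic energy between the separate, relaxed molecules of the two sides at M06-2X/6-31G(d)//B3LYP-D3(BJ)/def2-SVP in the gas phase. The list closes with a -84.0 kcal/mol reaction energy in electronic energy between the separate, relaxed molecules of the two sides at ωB97X-D/def2-SVP//B3LYP-D3(BJ)/def2-SVP in the gas phase.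

Back to the saddle point, and to the differences against the geometry's own level, taken in the same order. Going from B3LYP-D3(BJ)/def2-SVP to B3LYP/6-31G(d)//B3LYP-D3(BJ)/def2-SVP, in electronic energy in the gas phase, raises the barrier, counted from the separated molecules, by 4.2 kcal/mol. Next, going from B3LYP-D3(BJ)/def2-SVP to B3LYP-D3(BJ)/def2-TZVP//B3LYP-D3(BJ)/def2-SVP, in electronic energy in the gas phase, raises the barrier, counted from the separated molecules, by 4.1 kcal/mol. For the third single point, going from B3LYP-D3(BJ)/def2-SVP to M06-2X/6-31G(d)//B3LYP-D3(BJ)/def2-SVP, in electronic energy in the gas phase, raises the barrier, counted from the separated molecules, by 4.3 kcal/mol. Finally, going from B3LYP-D3(BJ)/def2-SVP to ωB97X-D/def2-SVP//B3LYP-D3(BJ)/def2-SVP, in electronic energy in the gas phase, raises the barrier, counted from the separated molecules, by 4.3 kcal/mol.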